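You have two molecules in front of you, and the thing to read off is what sits on and next to their reacting atoms: `CC[C:5]#[N+:9][CH2-:4].CO[C@@H](C)[CH:2]=[O:3]>>CC[C:5]1=[N:9][CH2:4][O:3][C@@H:2]1[C@H](C)OC`. As drawn, from left to right, this step is a 1,3-dipolar cycloaddition of a nitrile ylide to a carbonyl group. Start with the molecule that carries the charges. Its chain runs from C5 through N9 to C4: C5 bears an ethyl group, N9 has the formal positive charge, and C4 is a methylene end with the formal negative charge. And its partner? It is an aldehyde: C2 holds one hydrogen and is drawn double to O3, and the carbon next to C2 is a stereocentre bearing a methoxy group and a methyl group. What is new on the product side? Two bonds form, C5-C2 and C4-O3. Is any pair of atoms parted? No, the drawing shows no bond broken outright. C2-O3 drops to a single bond, and C5 and N9, drawn triple on the left, are joined by a double bond on the right. What do you get? One neutral molecule with a five-membered ring of C5, N9, C4, O3 and C2, in which C2 is now a stereocentre, drawn with a defined configuration. Both levels are run on one set of geometries, from B3LYP-D3(BJ)/def2-SVP; reaction energies are differences between the separate, relaxed molecules of the two sides; the comparison is of electronic energies in the gas phase. At B3LYP-D3(BJ)/def2-SVP this step's reaction energy is -60.4 kcal/mol; at B3LYP-D3(BJ)/def2-TZVP it is -54.9 kcal/mol: the reaction energy shifts by +5.5 kcal/mol. For this class (51 counted steps), the shift has its median at +4.8 kcal/mol; +3.8 kcal/mol to +7.0 kcal/mol holds eight of ten; among those counted, this step lies inside that span. For a further step of this class, the estimate of the reaction energy at B3LYP-D3(BJ)/def2-TZVP is the value at B3LYP-D3(BJ)/def2-SVP plus 4.8 kcal/mol, usually to within 2.2 kcal/mol, as far as that span reaches from the median; the margin is on the shift between the two levels alone, not on how accurate either level is. For this step the rule yields -60.4 kcal/mol plus 4.8 kcal/mol, that is -55.6 kcal/mol; the value computed at B3LYP-D3(BJ)/def2-TZVP is -54.9 kcal/mol; the two values lie 0.7 kcal/mol apart, inside the margin.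

How often such an estimate holds was counted on some computed cases of the class; for further cases it may hold less often.

On the same geometries the more reliable ωB97M-V/def2-TZVP gives this step a reaction energy of -65.9 kcal/mol.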